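In `COC(OC)[C-:6]([CH:2]=[CH2:8])[N+:7]#[C:3]C>>COC(OC)[C:6]1=[CH:2][CH2:8][C:3](C)=[N:7]1`, C3-C8 has to be made: which bonds have to be broken, and what are the molecules on the two sides?

The step drawn here, read from left to right, is a 1,5-electrocyclisation of a C-vinyl nitrile ylide.

Take the bonds in turn. C3-C8 forms, and this new bond closes the ring. No pair of bonded atoms comes apart as drawn, so what has to be broken is one link of a multiple bond in each of two places. C3-N7 is a triple bond on the left and a double bond on the right. C2-C8 drops to a single bond, and C6-C2 rises to a double bond.

Now the molecules. On the left stands an open chain with two formal charges, positive on N7 and negative on C6. C6 is bonded to N7, to C2 of the vinyl group and to the central carbon of a dimethoxymethyl group. C3 bears a methyl group. C2 carries one hydrogen, and C8 is the methylene end of the vinyl group. On the right stands a neutral five-membered ring of four carbons and one nitrogen, with no formal charges. In it, C8 is a methylene carbon bonded to both C2 and C3, and the methyl group is attached to C3, next to N7.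

Electronic energies in the gas phase are used throughout; a reaction energy is the difference between the reactant and the product, each at its lowest located minimum; only the level of the energy changes: the geometries are those of B3LYP-D3(BJ)/def2-SVP. At M06-2X/def2-TZVP this step's reaction energy is -48.4 kcal/mol; at ωB97M-V/def2-TZVP it is -52.0 kcal/mol; that is a shift of -3.6 kcal/mol. Over 99 counted steps of this class, shifts run from -4.2 kcal/mol to -3.2 kcal/mol in eight cases of ten, with a median of -3.9 kcal/mol; among those counted, this step lies inside that span. For a further step in this class, its reaction energy at M06-2X/def2-TZVP less 3.9 kcal/mol stands for the one at ωB97M-V/def2-TZVP, give or take 0.7 kcal/mol, as far as that span reaches from the median; that margin is on the change of level alone. On this step: -48.4 kcal/mol less 3.9 kcal/mol gives -52.3 kcal/mol, against -52.0 kcal/mol at ωB97M-V/def2-TZVP; 0.3 kcal/mol apart, inside the margin.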